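Reading `CC[C:6]#[N+:4][CH-:2][C:7](C1CC1)=[O:5]>>CC[c:6]1[n:4][cH:2][c:7](C2CC2)[o:5]1`, the one bond to make is C6-O5, and no bond has to break outright. The triple bond C6-N4 ends up as a ring bond, C7-O5 drops to a single bond, and C2-C7 gains double-bond character. In the drawing N4 carries the plus charge and C2 the minus charge, and neither charge remains in `CC[c:6]1[n:4][cH:2][c:7](C2CC2)[o:5]1`. The chain runs C6, N4, C2, C7, O5, so joining its two ends closes a ring. The ethyl group stays on C6 and the cyclopropyl group stays on C7.

The step drawn here, read from left to right, is a ring closure of a C-acyl nitrile ylide to an oxazole.

A synthetic chemist wants one figure in the notebook for a step like this. One saddle point can carry several figures, though, each of them correct for what it counts. How high is the climb from the open chain to the ring? Does that answer move when the kind of energy changes? Does it move when the method changes?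

To put a figure on it, here the level is ωB97M-V/def2-TZVP//B3LYP-D3(BJ)/def2-SVP in the gas phase, energies are told in electronic energy and a barrier is measured from the reactant at its lowest located minimum, save where something else is named. The bare climb comes out as a barrier of 1.0 kcal/mol above the reactant at its lowest located minimum, in electronic energy at ωB97M-V/def2-TZVP//B3LYP-D3(BJ)/def2-SVP in the gas phase.

Now go along the corrections one at a time. The first brings a barrier of 0.9 kcal/mol above the reactant at its lowest located minimum, in electronic energy with zero-point energy at ωB97M-V/def2-TZVP//B3LYP-D3(BJ)/def2-SVP in the gas phase. Next in line stands a barrier of 0.3 kcal/mol above the reactant at its lowest located minimum, in enthalpy at ωB97M-V/def2-TZVP//B3LYP-D3(BJ)/def2-SVP in the gas phase.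

The quantity that enters a rate is the gap between the saddle point and the starting material once heat and molecular motion are counted at a set temperature. Here the calculation arrives at a barrier of 2.0 kcal/mol above the reactant at its lowest located minimum, in free energy (harmonic, 1 atm) at ωB97M-V/def2-TZVP//B3LYP-D3(BJ)/def2-SVP in the gas phase. A change of standard state leads to a barrier of 2.0 kcal/mol above the reactant at its lowest located minimum, in free energy (harmonic, 1 M) at ωB97M-V/def2-TZVP//B3LYP-D3(BJ)/def2-SVP in the gas phase. Handling the soft vibrations another way gives a barrier of 1.5 kcal/mol above the reactant at its lowest located minimum, in free energy (low modes after Grimme, 1 atm) at ωB97M-V/def2-TZVP//B3LYP-D3(BJ)/def2-SVP in the gas phase. With the standard state changed as well, the figure for the notebook is a barrier of 1.5 kcal/mol above the reactant at its lowest located minimum, in free energy (low modes after Grimme, 1 M) at ωB97M-V/def2-TZVP//B3LYP-D3(BJ)/def2-SVP in the gas phase.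

Now hold the structures still and swap only the method. Keeping the structures of the saddle point and of the minima on both sides as B3LYP-D3(BJ)/def2-SVP gave them, the barrier in electronic energy above the reactant at its lowest located minimum in the gas phase is 2.0 kcal/mol at B3LYP-D3(BJ)/def2-SVP, 1.5 kcal/mol at B3LYP-D3(BJ)/6-31G(d), 2.4 kcal/mol at M06-2X/6-31G(d) and 1.0 kcal/mol at ωB97M-V/def2-TZVP. Take the change of basis set alone: set against B3LYP-D3(BJ)/def2-SVP, B3LYP-D3(BJ)/6-31G(d)//B3LYP-D3(BJ)/def2-SVP moves the barrier, counted from the reactant at its lowest located minimum, by 0.5 kcal/mol: the two values count as about the same; both barriers are in electronic energy in the gas phase. Then take the change of both functional and basis set: set against B3LYP-D3(BJ)/def2-SVP, M06-2X/6-31G(d)//B3LYP-D3(BJ)/def2-SVP moves the barrier, counted from the reactant at its lowest located minimum, by 0.4 kcal/mol: the two values count as about the same; both barriers are in electronic energy in the gas phase.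

Where does the step lead, once the ring is shut? The ring closure has a reaction energy of -37.0 kcal/mol between the minima at the two ends of the path, in electronic energy at B3LYP-D3(BJ)/def2-SVP in the gas phase. The step shows a reaction energy of -45.0 kcal/mol between the minima at the two ends of the path, in electronic energy at ωB97M-V/def2-TZVP//B3LYP-D3(BJ)/def2-SVP in the gas phase.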